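In `C[C@H:9]1OC[C@H:6]1[OH:7]>>C[CH2:9]OC[CH:6]=[O:7]`, one bond has to be made and two have to be broken: C9-H7 forms, while O7-H7 and C9-C6 break. Its class: steps of two public data sets, computed anew, in which bonds between the same elements form, break and change their order in the same pattern.

The reactant, `C[C@H:9]1OC[C@H:6]1[OH:7]`, is an oxetane: a saturated ring of four atoms, made up of C9, the ring oxygen, a methylene carbon and C6. C9 and C6 are neighbours in this ring, joined directly by the C9-C6 bond. The ring oxygen is bonded to C9 on one side and to the methylene carbon on the other. C9 carries a methyl group and one hydrogen besides its two ring bonds. C6 carries the hydroxyl group, whose oxygen is O7 and whose hydrogen is H7, and one hydrogen of its own. Both C9 and C6 are drawn as stereocentres.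

H7 is the atom that changes partner: it leaves O7 and ends on C9, the other end of the C9-C6 bond that breaks. C6-O7 is drawn as a single bond in the reactant, and in the same step C6-O7 rises to a double bond. At the saddle point the reacting atoms C9, C6, O7 and H7 form a ring of four atoms. The bonds from the ring oxygen to C9 and to the methylene carbon stay in place, as does the methyl group on C9.

The product, `C[CH2:9]OC[CH:6]=[O:7]`, is an open chain with an ether oxygen in it. New in it are an aldehyde group at C6, with O7 as its oxygen, and an ethyl group on the ether oxygen, whose inner carbon is C9, now bearing the former H7.

Barriers from the minimum at the reactant end of the path, in electronic energy, in the gas phase, on geometries optimised at B3LYP-D3(BJ)/def2-SVP. The barrier of this step: 82.2 kcal/mol at M06-2X/def2-TZVP; 82.2 kcal/mol at ωB97M-V/def2-TZVP; the move, 0.0 kcal/mol. Among the 194 steps of its class computed alike the median move is -0.3 kcal/mol; between -1.2 kcal/mol and 0.0 kcal/mol lie eight of ten: this step lies at the upper edge of that span. The class's median move, -0.3 kcal/mol, is small: what counts on a next step of this class computed alike is the allowance: the barrier at M06-2X/def2-TZVP with the median added came within 0.9 kcal/mol of the barrier at ωB97M-V/def2-TZVP in eight of ten or more of these steps. On this step itself 82.2 kcal/mol with the median added gives 81.9 kcal/mol, 0.3 kcal/mol from the 82.2 kcal/mol at ωB97M-V/def2-TZVP: within that allowance; with nothing added the two barriers lie 0.0 kcal/mol apart; this step is one of the 194 steps counted.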